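`CCC[C@@H:5]1[CH2:1][O:9][C:7]1=O`

C5-C1 breaks and O9-C7 breaks. C5-C7 rises to a double bond, and C1-O9 rises to a double bond. The reactant `CCC[C@@H]1COC1=O` is a four-membered ring carrying a propyl chain, and it comes apart into `CCCC=C=O` and `C=O`. How high is the saddle point between them, and what becomes of that number when the kind of energy or the level of theory is changed?

Which number serves as the starting point? Throughout, energies are given in electronic energy at ωB97M-V/def2-TZVP//B3LYP-D3(BJ)/def2-SVP in the gas phase, unless something else is named, and a barrier is counted from the reactant at its lowest located minimum. On this footing the step faces a barrier in electronic energy above the reactant at its lowest located minimum at ωB97M-V/def2-TZVP//B3LYP-D3(BJ)/def2-SVP in the gas phase that comes to 60.7 kcal/mol.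

What happens once the vibrations of the molecule enter? Zero-point energy is the vibrational energy that a molecule keeps even at absolute zero. With this term included, the calculation places the step at a barrier in electronic energy with zero-point energy above the reactant at its lowest located minimum at ωB97M-V/def2-TZVP//B3LYP-D3(BJ)/def2-SVP in the gas phase that comes to 57.1 kcal/mol. Going from electronic energy to electronic energy with zero-point energy at B3LYP-D3(BJ)/def2-SVP in the gas phase lowers the barrier, counted from the reactant at its lowest located minimum, by 3.6 kcal/mol.

Where does enthalpy place it? The computed value is a barrier in enthalpy above the reactant at its lowest located minimum at ωB97M-V/def2-TZVP//B3LYP-D3(BJ)/def2-SVP in the gas phase that comes to 57.7 kcal/mol. Going from electronic energy to enthalpy at B3LYP-D3(BJ)/def2-SVP in the gas phase lowers the barrier, counted from the reactant at its lowest located minimum, by 3.0 kcal/mol.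

What does free energy give? The harmonic treatment leads to a barrier in free energy (harmonic, 1 atm) above the reactant at its lowest located minimum at ωB97M-V/def2-TZVP//B3LYP-D3(BJ)/def2-SVP in the gas phase that comes to 56.2 kcal/mol. Going from electronic energy to free energy (harmonic, 1 atm) at B3LYP-D3(BJ)/def2-SVP in the gas phase lowers the barrier, counted from the reactant at its lowest located minimum, by 4.5 kcal/mol.

Does the treatment of the low modes alter this figure? With those modes handled separately, the step stands at a barrier in free energy (low modes after Grimme, 1 atm) above the reactant at its lowest located minimum at ωB97M-V/def2-TZVP//B3LYP-D3(BJ)/def2-SVP in the gas phase that comes to 56.6 kcal/mol. Going from electronic energy to free energy (low modes after Grimme, 1 atm) at B3LYP-D3(BJ)/def2-SVP in the gas phase lowers the barrier, counted from the reactant at its lowest located minimum, by 4.1 kcal/mol.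

What about the standard state? Changing it, the harmonic treatment gives a barrier in free energy (harmonic, 1 M) above the reactant at its lowest located minimum at ωB97M-V/def2-TZVP//B3LYP-D3(BJ)/def2-SVP in the gas phase that comes to 56.2 kcal/mol. The low-mode treatment gives a barrier in free energy (low modes after Grimme, 1 M) above the reactant at its lowest located minimum at ωB97M-V/def2-TZVP//B3LYP-D3(BJ)/def2-SVP in the gas phase that comes to 56.6 kcal/mol.

Which value does each level of theory give on the same structures? In the calculation, the barrier in electronic energy above the reactant at its lowest located minimum in the gas phase, always with the saddle point and the minima on both sides as optimised at B3LYP-D3(BJ)/def2-SVP, comes to 56.9 kcal/mol at B3LYP-D3(BJ)/def2-SVP, 60.7 kcal/mol at M06-2X/6-311+G(d,p), 60.5 kcal/mol at M06-2X/def2-TZVP, 65.9 kcal/mol at ωB97X-D/def2-SVP and 60.7 kcal/mol at ωB97M-V/def2-TZVP.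

How large is each shift, taken one at a time? Set against B3LYP-D3(BJ)/def2-SVP, M06-2X/6-311+G(d,p)//B3LYP-D3(BJ)/def2-SVP raises the barrier, counted from the reactant at its lowest located minimum, by 3.8 kcal/mol, both in electronic energy in the gas phase. Then, set against B3LYP-D3(BJ)/def2-SVP, M06-2X/def2-TZVP//B3LYP-D3(BJ)/def2-SVP raises the barrier, counted from the reactant at its lowest located minimum, by 3.5 kcal/mol, both in electronic energy in the gas phase. Finally, set against B3LYP-D3(BJ)/def2-SVP, ωB97X-D/def2-SVP//B3LYP-D3(BJ)/def2-SVP raises the barrier, counted from the reactant at its lowest located minimum, by 9.0 kcal/mol, both in electronic energy in the gas phase.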